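`C[CH:5]([CH:6]=O)[CH:9](N)[CH:1](C)C`

What happens in this step, and how far apart do its two barriers stand?

Start with the ring of reacting atoms at the saddle point: it holds four atoms, C1, C9, C5 and C6, and the reaction as drawn is `C[CH:5]([CH:6]=O)[CH:9](N)[CH:1](C)C>>C/[CH:5]=[CH:9]\N.C[CH:1](C)[CH:6]=O`. This step is classed by the bonds that change in it: a carbon-carbon bond forms, two carbon-carbon bonds break and a carbon-carbon single bond becomes a double bond; the other members are steps that start from one molecule, taken from two public data sets and computed anew, that share this pattern. The sorting looks at the changing bonds and at which of them share an atom, at nothing beyond in the molecule; the members hold up to 10 non-hydrogen atoms.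

The reactant is one open chain of five carbons with an aldehyde at one end. C6 is the aldehyde carbon: it bears the oxygen through a double bond, one hydrogen, and C5. C5 bears a methyl group and one hydrogen and is bonded onward to C9. C9 bears the amino group and one hydrogen and is bonded onward to C1. C1 bears two methyl groups and one hydrogen. In the step C1-C6 forms, which joins the carbon with the two methyl groups directly to the aldehyde carbon. C9-C1 breaks, and C5-C6 breaks as well. C9-C5 rises to a double bond. Two molecules result: the enamine `C/[CH:5]=[CH:9]\N`, with a methyl group on C5 and the amino group on C9 across the new double bond, and the aldehyde `C[CH:1](C)[CH:6]=O`, whose C6 now bears C1 and its two methyl groups.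

Measured from the minimum at the reactant end of the path, the two barriers share one level, B3LYP-D3(BJ)/def2-SVP, which also gave geometries and harmonic frequencies; the gas counts as ideal, 1 atm, 298.15 K; in this class one molecule passes through the saddle point. Zero-point energy, thermal enthalpy and entropy all change on the way up; the first two changes, and minus the temperature times the third, make the electronic barrier a free energy of activation. In free energy the barrier of this step reads 66.2 kcal/mol, in electronic energy 68.1 kcal/mol: they differ by the correction, -1.9 kcal/mol. Counted over 406 of the class's steps, the correction has a median of -2.1 kcal/mol; the middle four fifths reach from -3.5 kcal/mol to -1.0 kcal/mol; the step told here lies inside that range. With only the electronic barrier of a further step in hand: take off 2.1 kcal/mol, keep 1.4 kcal/mol as margin; at least four of five counted steps lay inside. Here: 66.0 kcal/mol with the median correction, 66.2 kcal/mol by the calculation: 0.2 kcal/mol apart, inside the margin.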